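Here is the drawing I start from: `C/[N:9]=[N+:7](\C)[N-:5]C(=O)C(F)(F)F.C[Se][CH:6]=[CH2:2]>>C[Se][C@H:6]1[N:5](C(=O)C(F)(F)F)[N:7](C)[N:9](C)[CH2:2]1`. On the left stands a chain of three nitrogens, N9, N7 and N5. N9 carries a methyl group and is drawn with a double bond to N7. N7 carries a second methyl group and the formal plus charge. N5 carries the formal minus charge and is bonded directly to the carbonyl carbon of a trifluoroacetyl group, whose three fluorines sit on the carbon next to that carbonyl. The other molecule is a small alkene. C6 carries a selenium atom, that selenium carries a methyl group, and C2 is a methylene end with only hydrogens on it.

Now read across the arrow. Each end of the nitrogen chain picks up one end of the alkene: N9 is joined to the methylene carbon C2 in the product, and N5 is joined to C6, the carbon that holds the selenium. The product is a saturated ring of five atoms, three nitrogens in a row and two carbons, and it is drawn with no formal charges. Two double bonds as drawn have to give way, the one between the outer two atoms of the chain's double-bonded pair and the one in the alkene. The nitrogens N7 and N5 are joined by a single bond on both sides of the arrow. The selenium group and the trifluoroacetyl group land on neighbouring ring atoms, C6 and N5, and C6 is drawn as a stereocentre in the product. The carbonyl and the trifluoromethyl group are carried along unchanged in the drawing. At the saddle point the reacting atoms form a ring of five atoms, and the arrangement is endo.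

No structure was relaxed in a solvent: each number there rests on single points at the gas-phase geometries and is set against the gas phase; energies are electronic, at B3LYP-D3(BJ)/def2-SVP, the barrier counted from the complex of the two partners; 0.5 kcal/mol or less counts as about the same. The calculation gives this step a barrier of 12.2 kcal/mol in the gas phase. With the conductor-like model, acetonitrile raises the barrier by 1.9 kcal/mol; toluene raises it by 1.0 kcal/mol. With SMD, acetonitrile raises the barrier by 1.7 kcal/mol; toluene raises it by 0.4 kcal/mol: the second counts as about the same as in the gas phase. For toluene SMD leaves the barrier 0.6 kcal/mol below the conductor-like model's, the larger of the two gaps between the models. By charge is meant the IAO charge. The labelled atoms are the chain nitrogens N9, N7 and N5 and the alkene carbons C2 and C6; at them N9-C2 forms, N5-C6 forms, N9-N7 drops to a single bond and C2-C6 drops to a single bond. The labelled atoms bear 0.29 e less charge, whatever its sign, at the transition state than at the reactant end of the path. In every 100 steps computed alike whose labelled atoms bear over 0.10 e less charge, signs aside, at the transition state, acetonitrile in the conductor-like model lowers the barrier in 31, raises it in 34 and leaves it about the same in 35: this step belongs to the 34 with the higher barrier; in SMD acetonitrile raises this step's barrier.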